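Let us start with what sits on the reacting atoms. The azide `COC(=O)[N:8]=[N+:1]=[N-:2]` carries the ester group on N8, and N2 is the bare end of its three-nitrogen chain. The alkyne `C[C:7]#[C:6]C(F)(F)F` has a trifluoromethyl group on C6 and a methyl group on C7. We write the whole step on the board: `COC(=O)[N:8]=[N+:1]=[N-:2].C[C:7]#[C:6]C(F)(F)F>>COC(=O)[n:8]1[n:1][n:2][c:6](C(F)(F)F)[c:7]1C`. The step drawn here, read from left to right, is a 1,3-dipolar cycloaddition of an azide to an alkyne. The drawing tells us that N8-C7 forms and N2-C6 forms, closing a five-membered ring of N8, N1, N2, C6 and C7.

What about the height of the pass? The forecaster reasoned that electron-withdrawing groups on both partners would be a mismatched pairing. Two substituents on the alkyne should add some cost at the transition state, and the ester on N8 should add more through its nearness to the methyl on C7. From all this one would expect a barrier somewhat above that of an unsubstituted azide with acetylene. For the energy of the whole reaction, the forecaster reasoned that trading a weak pi bond and the cumulated azide linkage for two strong nitrogen-carbon sigma bonds and an aromatic ring would make the step strongly favourable. It expected the electron-poor substituents and some lost azide conjugation to trim that a little.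

Let us fix our terms: here the level is ωB97M-V/def2-TZVP//B3LYP-D3(BJ)/def2-SVP in the gas phase, energies are told in electronic energy and a barrier is measured from the separated molecules, save where something else is named. For the saddle point, the calculation gives a 19.8 kcal/mol barrier at ωB97M-V/def2-TZVP//B3LYP-D3(BJ)/def2-SVP in the gas phase, in electronic energy, above the separated molecules. The blind forecast of 24.0 kcal/mol for the barrier in electronic energy above the separated molecules at ωB97M-V/def2-TZVP//B3LYP-D3(BJ)/def2-SVP in the gas phase lies 4.2 kcal/mol over the calculated value.

Now we climb the ladder of energies. The first rung is a 20.2 kcal/mol barrier at ωB97M-V/def2-TZVP//B3LYP-D3(BJ)/def2-SVP in the gas phase, in electronic energy with zero-point energy, above the separated molecules. The second rung is a 20.0 kcal/mol barrier at ωB97M-V/def2-TZVP//B3LYP-D3(BJ)/def2-SVP in the gas phase, in enthalpy, above the separated molecules. Free energy comes next, and going from electronic energy to free energy (harmonic, 1 atm) at B3LYP-D3(BJ)/def2-SVP in the gas phase raises the barrier, counted from the separated molecules, by 11.6 kcal/mol. We write down a 31.4 kcal/mol barrier at ωB97M-V/def2-TZVP//B3LYP-D3(BJ)/def2-SVP in the gas phase, in free energy (harmonic, 1 atm), above the separated molecules. For the low modes, our board carries a 32.9 kcal/mol barrier at ωB97M-V/def2-TZVP//B3LYP-D3(BJ)/def2-SVP in the gas phase, in free energy (low modes after Grimme, 1 atm), above the separated molecules.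

For dissolved molecules, the standard state of a free energy is the reference concentration at which every species is counted: the molar scale, in place of a fixed pressure. On that scale we find a 29.5 kcal/mol barrier at ωB97M-V/def2-TZVP//B3LYP-D3(BJ)/def2-SVP in the gas phase, in free energy (harmonic, 1 M), above the separated molecules. With the low modes treated as before, we find a 31.0 kcal/mol barrier at ωB97M-V/def2-TZVP//B3LYP-D3(BJ)/def2-SVP in the gas phase, in free energy (low modes after Grimme, 1 M), above the separated molecules.

Where does the step lead? The path ends with a reaction energy of -62.4 kcal/mol at ωB97M-V/def2-TZVP//B3LYP-D3(BJ)/def2-SVP in the gas phase, in electronic energy, between the minima at the two ends of the path. The geometry level has a reaction energy of -60.0 kcal/mol at B3LYP-D3(BJ)/def2-SVP in the gas phase, in electronic energy, between the minima at the two ends of the path. The calculation also has a reaction energy of -67.8 kcal/mol at ωB97M-V/def2-TZVP//B3LYP-D3(BJ)/def2-SVP in the gas phase, in electronic energy, between the separate, relaxed molecules of the two sides. The blind forecast of -62.0 kcal/mol for the reaction energy in electronic energy between the separate, relaxed molecules of the two sides at ωB97M-V/def2-TZVP//B3LYP-D3(BJ)/def2-SVP in the gas phase lies 5.8 kcal/mol over the calculated value.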